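The bonds to make and break in `C1C[C:7](=[O+:9][O-:2])C1.CCC(=O)C[SH:4]>>CCC(=O)C[S:4][C:7]1([O:9][OH:2])CCC1`: C7-S4 forms, O2-H4 forms and S4-H4 breaks. As drawn, from left to right, this step is an addition of the S-H bond of a single thiol molecule across a carbonyl oxide, computed in the gas phase. The carbonyl oxide `[O-:2][O+:9]=[C:7]1CCC1` is built on a four-membered carbon ring. One ring carbon, C7, carries a double bond to O9, and O9 is joined in turn to the end oxygen, O2. O9 bears the formal plus charge and O2 the formal minus charge. The thiol `CCC(=O)C[SH:4]` is an open chain. Its sulfur, S4, carries the hydrogen H4 and is bonded to a methylene group; that methylene is joined to a ketone carbonyl, whose other side carries an ethyl group. On the product side stands one molecule, `CCC(=O)C[S:4][C:7]1([O:9][OH:2])CCC1`, with no formal charges. C7-O9 drops to a single bond. C7 now has four single bonds: two to its ring neighbours, one to O9 and one to S4. S4 links C7 to the methylene group as a thioether sulfur. H4 passes from S4 to O2, which becomes the end of a hydroperoxide group on C7. The two levels differ in how the energy is computed, not in the structures: the geometries are those of B3LYP-D3(BJ)/def2-SVP; the energies are electronic, in the gas phase; each reaction energy is taken between the separate, relaxed molecules of the two sides. This step's reaction energy reads -53.8 kcal/mol at M06-2X/def2-TZVP and -52.9 kcal/mol at ωB97M-V/def2-TZVP: a shift of +0.9 kcal/mol. In this class, with 92 steps counted, the same change of level shifts the reaction energy by +0.9 kcal/mol in the median, by +0.7 kcal/mol to +1.2 kcal/mol in eight of ten; this step is among those counted and lies inside that span. Given a further step of the class, the class's rule gives that step's reaction energy at ωB97M-V/def2-TZVP as the one at M06-2X/def2-TZVP plus 0.9 kcal/mol, give or take 0.3 kcal/mol, as far as that span reaches from the median; such a margin covers the move from one level to the other and says nothing of the error left at the second. Worked on this step, -53.8 kcal/mol plus 0.9 kcal/mol makes -52.9 kcal/mol: the value at ωB97M-V/def2-TZVP, to the tenth; taken over unchanged, the value at M06-2X/def2-TZVP would lie 0.9 kcal/mol from the one at ωB97M-V/def2-TZVP.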